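What changes, bond by bond, in this step, and how large is its barrier? In `C[C:6]#[N+:4][C-:1](c1ccc(Cl)cc1)[CH:8]=[CH2:5]>>C[C:6]1=[N:4][C:1](c2ccc(Cl)cc2)=[CH:8][CH2:5]1`, C1 bears the para-chlorophenyl group, N4 and a vinyl group, whose inner carbon is C8 and whose methylene end is C5, while C6, triply bonded to N4, bears a methyl group. C1 carries the formal negative charge and N4 the formal positive charge. As drawn, from left to right, this step is a 1,5-electrocyclisation of a C-vinyl nitrile ylide. The reacting ends are C6 and C5, the two termini of the open chain C6, N4, C1, C8, C5. C6-C5 forms. C6-N4, a triple bond in the reactant, is a double bond in the product. C8-C5 drops to a single bond, and C1-C8 rises to a double bond. New in the uncharged product is a five-membered ring closed by C6-C5; in that ring C5 bears two hydrogens, C6 the methyl group and C1 the para-chlorophenyl group. The two barriers told here count from the reactant at its lowest located minimum; in this class one molecule passes through the saddle point; all at B3LYP-D3(BJ)/def2-SVP in the gas phase, the geometries and harmonic frequencies too. Zero-point energy is what a molecule's vibrations keep at absolute zero; a barrier takes in its change from starting point to saddle point. A correction of -0.5 kcal/mol leads from this step's barrier of 11.4 kcal/mol in electronic energy to 10.9 kcal/mol with zero-point energy. In the 73 steps counted for this class the median correction is -0.5 kcal/mol, four in five from -0.6 kcal/mol to -0.3 kcal/mol; this step's correction lies inside that range. On a further step of the class take 0.5 kcal/mol off the electronic barrier and keep a margin of 0.2 kcal/mol: that held in at least four of five counted steps. Here: 10.9 kcal/mol with the median correction, 10.9 kcal/mol by the calculation: 0.0 kcal/mol apart, inside the margin.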